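How high is the barrier of this step, and which number does it take as the kind of energy, the level of theory and the medium change? In `COC(=O)[c:6]1[n:2][n:10][cH:5][n:1][n:8]1.CC[C:9]#[CH:7]>>CC[C:9]1=[CH:7][C@:6]2(C(=O)OC)[N:2]=[N:10][C@H:5]1[N:1]=[N:8]2`, the ester group sits on C6, C5 carries a hydrogen, C7 is the alkyne carbon with a hydrogen on it, and C9 bears the ethyl group. Two bonds form, C6-C7 and C5-C9, and the alkyne carbons C7 and C9 stay joined by a double bond in the product. N2-N10 and N8-N1 each rise to a double bond. The step drawn here, read from left to right, is a Diels-Alder reaction of an azine with an alkyne.

From the structures the forecaster reasoned that the ester group on C6 would lower the empty orbital of the ring. That should make the ring a better partner for an ordinary alkyne. The ethyl group on C9 was expected to raise the filled orbital of the alkyne slightly. The forecaster argued, mistakenly, that a rigid linear alkyne would distort less than an alkene; an alkyne must bend to react, which usually costs at least as much as distorting an alkene. For the overall step, the forecaster reasoned that two pi bonds would give way to two sigma bonds. The forecaster expected the step to run downhill, partly in the mistaken belief that the weak nitrogen-nitrogen pi system would be relieved as well, when both nitrogen-nitrogen bonds in fact become double bonds.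

Unless something else is named, barriers are counted from the separated molecules and given in electronic energy, in the gas phase, at ωB97M-V/def2-TZVP//B3LYP-D3(BJ)/def2-SVP. The calculation gives the step a barrier of 13.6 kcal/mol at ωB97M-V/def2-TZVP//B3LYP-D3(BJ)/def2-SVP in the gas phase, in electronic energy, above the separated molecules. The blind forecast of 19.0 kcal/mol for the barrier in electronic energy above the separated molecules at ωB97M-V/def2-TZVP//B3LYP-D3(BJ)/def2-SVP in the gas phase lies 5.4 kcal/mol over the calculated value.

Zero-point energy is the vibrational energy that a molecule keeps even at absolute zero. With that term included, the step has a barrier of 14.7 kcal/mol at ωB97M-V/def2-TZVP//B3LYP-D3(BJ)/def2-SVP in the gas phase, in electronic energy with zero-point energy, above the separated molecules. Next comes a barrier of 14.0 kcal/mol at ωB97M-V/def2-TZVP//B3LYP-D3(BJ)/def2-SVP in the gas phase, in enthalpy, above the separated molecules. The series goes on with a barrier of 27.7 kcal/mol at ωB97M-V/def2-TZVP//B3LYP-D3(BJ)/def2-SVP in the gas phase, in free energy (harmonic, 1 atm), above the separated molecules. The treatment of the low modes gives a barrier of 28.2 kcal/mol at ωB97M-V/def2-TZVP//B3LYP-D3(BJ)/def2-SVP in the gas phase, in free energy (low modes after Grimme, 1 atm), above the separated molecules. Changing the standard state gives a barrier of 25.8 kcal/mol at ωB97M-V/def2-TZVP//B3LYP-D3(BJ)/def2-SVP in the gas phase, in free energy (harmonic, 1 M), above the separated molecules and a barrier of 26.3 kcal/mol at ωB97M-V/def2-TZVP//B3LYP-D3(BJ)/def2-SVP in the gas phase, in free energy (low modes after Grimme, 1 M), above the separated molecules. At B3LYP-D3(BJ)/def2-SVP in the gas phase, free energy (harmonic, 1 atm) in place of electronic energy raises the barrier, counted from the separated molecules, by 14.1 kcal/mol.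

Turning to the level of theory, on the geometries optimised at B3LYP-D3(BJ)/def2-SVP, the saddle point's and those of the minima on both sides, the barrier in electronic energy above the separated molecules in the gas phase comes to 9.7 kcal/mol at B3LYP-D3(BJ)/def2-SVP, 16.6 kcal/mol at B3LYP/6-31G(d), 14.3 kcal/mol at ωB97X-D/6-311+G(d,p), 16.2 kcal/mol at ωB97X-D/def2-TZVP and 13.6 kcal/mol at ωB97M-V/def2-TZVP. From B3LYP-D3(BJ)/def2-SVP to B3LYP/6-31G(d)//B3LYP-D3(BJ)/def2-SVP the barrier, counted from the separated molecules, rises by 6.9 kcal/mol; both barriers are in electronic energy in the gas phase. From B3LYP-D3(BJ)/def2-SVP to ωB97X-D/6-311+G(d,p)//B3LYP-D3(BJ)/def2-SVP the barrier, counted from the separated molecules, rises by 4.6 kcal/mol; both barriers are in electronic energy in the gas phase. From B3LYP-D3(BJ)/def2-SVP to ωB97X-D/def2-TZVP//B3LYP-D3(BJ)/def2-SVP the barrier, counted from the separated molecules, rises by 6.5 kcal/mol; both barriers are in electronic energy in the gas phase.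

Solvent comes last. The barrier, counted from the separated molecules, rises by 2.0 kcal/mol on the way from the gas phase into a conductor-like polarizable continuum model of toluene, at B3LYP-D3(BJ)/def2-SVP, in electronic energy. The barrier, counted from the separated molecules, rises by 4.8 kcal/mol on the way from the gas phase into the SMD (solvation model based on density) continuum model of toluene, at B3LYP-D3(BJ)/def2-SVP, in electronic energy. The barrier, counted from the separated molecules, rises by 3.3 kcal/mol on the way from the gas phase into a conductor-like polarizable continuum model of acetonitrile, at B3LYP-D3(BJ)/def2-SVP, in electronic energy. The barrier, counted from the separated molecules, rises by 5.7 kcal/mol on the way from the gas phase into the SMD (solvation model based on density) continuum model of acetonitrile, at B3LYP-D3(BJ)/def2-SVP, in electronic energy.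

The path ends with a reaction energy of -37.8 kcal/mol at ωB97M-V/def2-TZVP//B3LYP-D3(BJ)/def2-SVP in the gas phase, in electronic energy, between the minima at the two ends of the path. The same minima show a reaction energy of -35.5 kcal/mol at B3LYP-D3(BJ)/def2-SVP in the gas phase, in electronic energy, between the minima at the two ends of the path. The step also has a reaction energy of -44.7 kcal/mol at ωB97M-V/def2-TZVP//B3LYP-D3(BJ)/def2-SVP in the gas phase, in electronic energy, between the separate, relaxed molecules of the two sides. The blind forecast of -42.0 kcal/mol for the reaction energy in electronic energy between the separate, relaxed molecules of the two sides at ωB97M-V/def2-TZVP//B3LYP-D3(BJ)/def2-SVP in the gas phase lies 2.7 kcal/mol over the calculated value.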